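`C[S:5][O:9][C:1]1([C:3]#[C:8]c2c(F)c(F)c(F)c(F)c2F)CCC1`

What actually happens to the bonds when this sulfenate turns into an allene, and how high is the climb?

Begin with the ring of five atoms in which the bonds change, S5, O9, C1, C3 and C8, and with the reaction as drawn: `C[S:5][O:9][C:1]1([C:3]#[C:8]c2c(F)c(F)c(F)c(F)c2F)CCC1>>C[S@@:5](=[O:9])[C:8](c1c(F)c(F)c(F)c(F)c1F)=[C:3]=[C:1]1CCC1`. As drawn, from left to right, this step is a [2,3]-sigmatropic rearrangement of a propargylic sulfenate to an allenyl sulfoxide.

Let us walk round that ring on the left-hand side, one atom at a time. S5 carries a methyl group and is bonded to O9. O9 is bonded to C1, and C1 belongs to the cyclobutane ring. C1 also carries C3, C3 is joined to C8 by a triple bond, and C8 carries the pentafluorophenyl group. S5 and C8 are unbonded on this side, and they are the two atoms that close the ring of five.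

Now the right-hand side. C8-S5 is a new bond and C1-O9 is lost. O9 now sits on S5 alone, and O9-S5 rises to a double bond. C3-C1 rises to a double bond as well. C8-C3 is drawn as a double bond here, so C8, C3 and C1 make up the allene. The methyl group stays on S5, and the pentafluorophenyl group stays on C8.

Two bonds carry the story, then, C8-S5 and C1-O9, and you can read that much straight off the drawing. The drawing leaves three questions open: where along the path the transition state lies, how high it stands, and whether the two bonds change together or one after the other.

We need two conventions for the walk. The setting, unless another is named: electronic energy, B3LYP-D3(BJ)/def2-SVP, the gas phase, with a barrier measured from the minimum at the reactant end of the path. Bond orders are Wiberg bond orders in the IAO basis.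

Now go from the reactant end towards the product end. Where does the transition state lie? The transition state lies at 53% of the stretch of the path in which the bonds change. Turn to C8-S5 and C1-O9 there, where the point at 53% of the stretch of the path in which the bonds change has an electronic energy at B3LYP-D3(BJ)/def2-SVP in the gas phase of 23.0 kcal/mol above the minimum at the reactant end of the path, with 2.30 Å for C8-S5 (bond order 0.40), 1.88 Å for C1-O9 (0.46).

How high is the climb to that point? In the calculation the step has a barrier that comes to 23.0 kcal/mol in electronic energy above the minimum at the reactant end of the path at B3LYP-D3(BJ)/def2-SVP in the gas phase. Beside it stands a barrier that comes to 24.6 kcal/mol in electronic energy above the minimum at the reactant end of the path at ωB97M-V/def2-TZVP//B3LYP-D3(BJ)/def2-SVP in the gas phase.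

How far have the two bonds come at the transition state? At the transition state the two forming and breaking bonds stand, on average, at 53% of their change in bond order; under 40% counts as early and over 60% as late, so it is central; the per cent of the stretch measures something else, the place on the way.

Do C8-S5 and C1-O9 change together or one after the other? Along the path C8-S5 and C1-O9 change together. C8-S5 and C1-O9 are about equally far along at the transition state.

And where does each bond reach its midway mark? C8-S5 is half changed at 50% of the stretch of the path in which the bonds change, and C1-O9 is half changed at 52% of that stretch. The path has a single stage.

Then turn to C8-S5 and C1-O9 again, where the point at 100% of the stretch of the path in which the bonds change has an electronic energy at B3LYP-D3(BJ)/def2-SVP in the gas phase of 14.7 kcal/mol above the minimum at the reactant end of the path, with 1.97 Å for C8-S5 (bond order 0.70), 2.61 Å for C1-O9 (0.06). At 100% of that stretch the path is not yet at its end: the energy there lies 2.7 kcal/mol above the minimum at the product end of the path. The step comes out with a reaction energy of 12.0 kcal/mol in electronic energy between the minima at the two ends of the path at B3LYP-D3(BJ)/def2-SVP in the gas phase. Oxidised sulfur needs a larger basis than def2-SVP. On the same geometries the more reliable ωB97M-V/def2-TZVP gives this step a reaction energy of +5.0 kcal/mol. By experiment this kind of rearrangement runs downhill, even where a calculation makes it uphill: in solution, propargylic sulfenates as a rule turn wholly into the allenyl sulfoxides.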